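I start with what the forecaster could see: the two structures, the bonds that change, the level and the medium. It could see no number of the calculation, neither an energy nor a length. I take the same starting point. The reaction as drawn is `[OH:4][CH3:6].C#C[C:3]#[N:8]>>C#C/[C:3](=[N:8]/[H])[O:4][CH3:6]`. Partner A is `[CH3:6][OH:4]`, which bears H4, H6, O4 and C6, and partner B is `C#C[C:3]#[N:8]`, which bears C3 and N8.

I read the labels. Partner A has O4 bonded to C6, with H4 on O4 and H6 on C6. Partner B has the triple bond between C3 and N8, and C3 also carries the alkynyl group. In the product, O4 is bonded to C3, the former H6 to N8 and the former H4 to C6. So three bonds form: O4-C3, H6-N8 and C6-H4. Two bonds break: O4-H4 and C6-H6. N8 takes its hydrogen from carbon. H4 moves from oxygen to that same carbon. The reacting atoms C6, H6, N8, C3, O4 and H4 form a ring of six atoms at the transition state.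

Now the forecast. The forecaster reasoned that a methyl group would be a very poor hydrogen donor. It thought that the bond from carbon to hydrogen there would be strong and unpolarized. The forecaster pictured C6 losing one hydrogen and taking up another with little stabilization. The forecaster expected a barrier above that of an ordinary alcohol addition to a nitrile, since this route would have to pay for breaking C6-H6. The forecaster judged C6-H6 the hardest bond to break. It reasoned that O4-H4 would be weaker and more polar and would stretch less, but it was mistaken about the strength: methanol's O-H bond, though more polar, is stronger than its C-H bonds. The forecaster expected all three events to be partly advanced and none complete. It concluded that the transition state should be central.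

I turn to the calculation, item by item. What follows is electronic energy at M06-2X/def2-TZVP on geometries from B3LYP-D3(BJ)/def2-SVP in the gas phase wherever nothing else is named, with each barrier counted from the separated molecules. How does the cost divide between the partners? The electronic distortion energy of partner A at B3LYP-D3(BJ)/def2-SVP in the gas phase, 99.1 kcal/mol, is larger than that of partner B, 12.4 kcal/mol. The 99.1 kcal/mol of electronic energy to distort partner A, the 12.4 kcal/mol of electronic energy to distort partner B and the electronic interaction energy of -26.5 kcal/mol between them add up to the barrier of 85.0 kcal/mol in electronic energy above the separated molecules at B3LYP-D3(BJ)/def2-SVP in the gas phase. The number to hold on to for this step is a 93.1 kcal/mol barrier in electronic energy above the separated molecules at M06-2X/def2-TZVP//B3LYP-D3(BJ)/def2-SVP in the gas phase. The blind forecast of 62.0 kcal/mol for the barrier in electronic energy above the separated molecules at M06-2X/def2-TZVP//B3LYP-D3(BJ)/def2-SVP in the gas phase was 31.1 kcal/mol too low.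

Next the two bonds that break. I take the breaking bond on oxygen: the path has O4-H4 measuring 0.96 Å at the reactant end of the path and O4-H4 measuring 1.17 Å at the transition state. The forecast of 1.25 Å for O4-H4 was 0.08 Å too long, which counts as a hit. I move to the breaking bond on carbon, where the path has C6-H6 measuring 1.10 Å at the reactant end of the path and C6-H6 measuring 1.52 Å at the transition state. The forecast of 1.35 Å for C6-H6 was 0.17 Å too short.

Now the look of the saddle point. Charges are IAO charges and bond orders are Wiberg bond orders in the IAO basis, at B3LYP-D3(BJ)/def2-SVP. The link between C3 and N8 shows a C3-N8 bond order of 2.20 at the transition state. How far has each bond come? C6-H6 stands at 69% of its change in bond order, and O4-H4 stands at 51% of its change in bond order. H6-N8 stands at 65% of its change in bond order, while C6-H4 stands at 40% of its change in bond order. O4-C3 stands at 39% of its change in bond order. C6-H6 and H6-N8 are about equally far along at the transition state. On average the several forming and breaking bonds stand at 53% of their change in bond order at the transition state. The blind forecast that the transition state would be central holds: the transition state is central.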